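Notes to self, reacting atoms first, in `C[CH2:8][OH:4].CS(=O)(=O)/[N:3]=[CH:7]/c1ccccc1>>C[CH:8]=[O:4].CS(=O)(=O)[NH:3][CH2:7]c1ccccc1`. On the left, C8 carries a methyl group, the oxygen O4 and the hydrogen H8, and O4 carries H4. N3 sits on a sulfonyl group that also holds a methyl group, and C7 carries a phenyl ring and is double-bonded to N3. On the right, the former H8 stands on C7 and the former H4 on N3. So H8-C7 and H4-N3 form, and H8-C8 and O4-H4 break. C8-O4 rises to a double bond, and C7-N3 drops to a single bond. The step drawn here, read from left to right, is an uncatalysed transfer of two hydrogens from an alcohol to an imine.

The saddle point and the minima on both sides were optimised at B3LYP-D3(BJ)/def2-SVP, and every other level below is a single point on those structures. Open questions for later me: how high is the barrier at each level, what reaction energy does each level give, and how far does each barrier stand from the one on the optimised level?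

Here the level is B3LYP-D3(BJ)/def2-SVP in the gas phase, energies are told in electronic energy and a barrier is measured from the separated molecules, save where something else is named. The step has a barrier of 17.5 kcal/mol in electronic energy above the separated molecules at B3LYP-D3(BJ)/def2-SVP in the gas phase. Taking the structures as they are, the first single point gives a barrier of 21.8 kcal/mol in electronic energy above the separated molecules at B3LYP-D3(BJ)/6-31G(d)//B3LYP-D3(BJ)/def2-SVP in the gas phase. The second single point yields a barrier of 21.4 kcal/mol in electronic energy above the separated molecules at PBE0-D3(BJ)/def2-TZVP//B3LYP-D3(BJ)/def2-SVP in the gas phase. The third brings the calculation to a barrier of 27.0 kcal/mol in electronic energy above the separated molecules at M06-2X/6-311+G(d,p)//B3LYP-D3(BJ)/def2-SVP in the gas phase.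

Now the reaction energies, in the same order of levels. The step comes with a -7.3 kcal/mol reaction energy in electronic energy between the separate, relaxed molecules of the two sides at B3LYP-D3(BJ)/def2-SVP in the gas phase. The first single point has a -5.3 kcal/mol reaction energy in electronic energy between the separate, relaxed molecules of the two sides at B3LYP-D3(BJ)/6-31G(d)//B3LYP-D3(BJ)/def2-SVP in the gas phase. The second carries a -5.2 kcal/mol reaction energy in electronic energy between the separate, relaxed molecules of the two sides at PBE0-D3(BJ)/def2-TZVP//B3LYP-D3(BJ)/def2-SVP in the gas phase. The third carries a -4.8 kcal/mol reaction energy in electronic energy between the separate, relaxed molecules of the two sides at M06-2X/6-311+G(d,p)//B3LYP-D3(BJ)/def2-SVP in the gas phase.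

That leaves the last question, the distance of each barrier from the one on the optimised level. For the first single point, from B3LYP-D3(BJ)/def2-SVP to B3LYP-D3(BJ)/6-31G(d)//B3LYP-D3(BJ)/def2-SVP the barrier, counted from the separated molecules, rises by 4.3 kcal/mol; both barriers are in electronic energy in the gas phase. For the second, from B3LYP-D3(BJ)/def2-SVP to PBE0-D3(BJ)/def2-TZVP//B3LYP-D3(BJ)/def2-SVP the barrier, counted from the separated molecules, rises by 3.9 kcal/mol; both barriers are in electronic energy in the gas phase. For the third, from B3LYP-D3(BJ)/def2-SVP to M06-2X/6-311+G(d,p)//B3LYP-D3(BJ)/def2-SVP the barrier, counted from the separated molecules, rises by 9.5 kcal/mol; both barriers are in electronic energy in the gas phase.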